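The reaction as drawn is `CO[c:4]1o[cH:1][cH:7][cH:9]1.CC/[CH:8]=[N:2]/C>>CC[C@@H:8]1[C@H:1]2O[C@:4](OC)([CH:9]=[CH:7]2)[N:2]1C`. C4 carries the methoxy group and stands next to the ring oxygen, which also binds C1, while C1 bears hydrogen. On the imine, C8 bears the ethyl group and N2 bears the methyl group. C1-C8 and C4-N2 form, C7-C9 rises to a double bond, and C1-C7, C9-C4 and C8-N2 each drop to a single bond.

The step drawn here, read from left to right, is a hetero-Diels-Alder reaction of a diene with a heterodienophile.

The forecaster reasoned that the methoxy group would make the diene electron rich. It judged the polarity match to be limited with a methyl group on N2. It expected the surrender of the ring's stabilization to be the main cost of the climb. The forecaster reasoned that trading two pi bonds for two new sigma bonds should release energy on its own. It expected the lost ring stabilization, the bicyclic skeleton and the amide acetal centre at C4 to take part of that back, and a net release should remain.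

From here on, energies are given in electronic energy at ωB97M-V/def2-TZVP//B3LYP-D3(BJ)/def2-SVP in the gas phase and a barrier is counted from the separated molecules, unless something else is named. The calculation arrives at a barrier of 27.2 kcal/mol at ωB97M-V/def2-TZVP//B3LYP-D3(BJ)/def2-SVP in the gas phase, in electronic energy, above the separated molecules. Concerning the climb, the blind forecast of 31.0 kcal/mol for the barrier in electronic energy above the separated molecules at ωB97M-V/def2-TZVP//B3LYP-D3(BJ)/def2-SVP in the gas phase turned out 3.8 kcal/mol too high.

Zero-point energy brings the count to a barrier of 28.6 kcal/mol at ωB97M-V/def2-TZVP//B3LYP-D3(BJ)/def2-SVP in the gas phase, in electronic energy with zero-point energy, above the separated molecules. Enthalpy gives a barrier of 27.9 kcal/mol at ωB97M-V/def2-TZVP//B3LYP-D3(BJ)/def2-SVP in the gas phase, in enthalpy, above the separated molecules. With free energy the climb comes out as a barrier of 42.1 kcal/mol at ωB97M-V/def2-TZVP//B3LYP-D3(BJ)/def2-SVP in the gas phase, in free energy (harmonic, 1 atm), above the separated molecules. The treatment of low modes after Grimme gives each vibration an entropy between that of a harmonic oscillator and that of a free rotor, the closer to the rotor the softer the vibration, while zero-point energy and enthalpy stay harmonic. That treatment yields a barrier of 42.6 kcal/mol at ωB97M-V/def2-TZVP//B3LYP-D3(BJ)/def2-SVP in the gas phase, in free energy (low modes after Grimme, 1 atm), above the separated molecules. Moving to the other standard state yields a barrier of 40.2 kcal/mol at ωB97M-V/def2-TZVP//B3LYP-D3(BJ)/def2-SVP in the gas phase, in free energy (harmonic, 1 M), above the separated molecules and, with the low modes treated as above, a barrier of 40.7 kcal/mol at ωB97M-V/def2-TZVP//B3LYP-D3(BJ)/def2-SVP in the gas phase, in free energy (low modes after Grimme, 1 M), above the separated molecules.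

So far every count began at the separated molecules. The complex of the two partners, the minimum at the reactant end of the path, is the other starting point. Counted from that complex, the climb amounts to a barrier of 32.6 kcal/mol at ωB97M-V/def2-TZVP//B3LYP-D3(BJ)/def2-SVP in the gas phase, in electronic energy, above the complex of the two partners. The same zero yields a barrier of 36.6 kcal/mol at ωB97M-V/def2-TZVP//B3LYP-D3(BJ)/def2-SVP in the gas phase, in free energy (harmonic, 1 atm), above the complex of the two partners. Counted from the complex of the two partners the barrier in electronic energy at B3LYP-D3(BJ)/def2-SVP in the gas phase is 7.1 kcal/mol higher than counted from the separated molecules. The depth of the complex is no sharp number here: in a double-zeta basis close partners borrow each other's basis functions, and that lowers both the complex and the transition state by a few kcal/mol against the separated molecules.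

The step has a 1.6 kcal/mol reaction energy at ωB97M-V/def2-TZVP//B3LYP-D3(BJ)/def2-SVP in the gas phase, in electronic energy, between the minima at the two ends of the path. It also carries an 8.3 kcal/mol reaction energy at B3LYP-D3(BJ)/def2-SVP in the gas phase, in electronic energy, between the minima at the two ends of the path. The separate molecules show a -6.7 kcal/mol reaction energy at ωB97M-V/def2-TZVP//B3LYP-D3(BJ)/def2-SVP in the gas phase, in electronic energy, between the separate, relaxed molecules of the two sides. The blind forecast of -13.0 kcal/mol for the reaction energy in electronic energy between the separate, relaxed molecules of the two sides at ωB97M-V/def2-TZVP//B3LYP-D3(BJ)/def2-SVP in the gas phase turned out 6.3 kcal/mol too low.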